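In `[H]/N=[C:9]1\C[CH:6]1[OH:2].O=[C:7]=[NH:5]>>[H]/N=[C:9](\C[CH:6]=[O:2])[C:7](=O)[NH2:5]` the bonds to be made are C7-C9 and N5-H2, and the bonds to be broken are C9-C6 and O2-H2. What is called its class here: steps of two public data sets, computed anew, whose bonds form, break and change in order between the same elements and in the same pattern as this one's.

The molecule `[H]/N=[C:9]1\C[CH:6]1[OH:2]` is a three-membered carbon ring of C9, C6 and one methylene carbon. C9 carries no hydrogen: outside the ring it has a double bond to an imine nitrogen, and that nitrogen bears one hydrogen. C6 bears one hydrogen and a hydroxyl group, whose oxygen is O2 and whose hydrogen is H2. The molecule `[NH:5]=[C:7]=O` is isocyanic acid, a chain of three heavy atoms with C7 in the middle. C7 carries a double bond to an oxygen and a double bond to N5, and N5 bears one hydrogen of its own.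

C7 is the carbon that takes up the new bond to C9, and N5 is the nitrogen that takes H2 from O2. C9-C6 is a bond of the three-membered ring, so the ring opens when it breaks. O2 stays on C6, and C6-O2 rises to a double bond. C7-N5 drops to a single bond, while C7 keeps its double bond to the other oxygen. At the saddle point the reacting atoms H2, O2, C6, C9, C7 and N5 form a ring of six atoms.

The product `[H]/N=[C:9](\C[CH:6]=[O:2])[C:7]([NH2:5])=O` is an open chain. The imine carbon C9 now bears a primary amide through C7, with two hydrogens on N5, one of them H2. C6 is now an aldehyde carbon, joined to C9 through the methylene carbon.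

Electronic energies in the gas phase, barriers from the separated molecules; both levels on geometries from B3LYP-D3(BJ)/def2-SVP. From B3LYP/def2-SVP to B3LYP-D3(BJ)/def2-SVP this step's barrier goes from 38.4 kcal/mol to 33.5 kcal/mol: by -4.9 kcal/mol. The class's own record, 130 steps computed alike: a median move of -6.7 kcal/mol, eight of ten from -8.1 kcal/mol to -5.5 kcal/mol: this step lies over the upper end of that span. For a next step of this class computed alike: add the class's median to the barrier at B3LYP/def2-SVP and allow for 1.4 kcal/mol: in eight of ten or more of these steps the sum lay that near the barrier at B3LYP-D3(BJ)/def2-SVP. On this step itself 38.4 kcal/mol with the median added gives 31.7 kcal/mol, 1.8 kcal/mol from the 33.5 kcal/mol at B3LYP-D3(BJ)/def2-SVP: outside that allowance; taken as it is, the barrier at B3LYP/def2-SVP misses that at B3LYP-D3(BJ)/def2-SVP by 4.9 kcal/mol; this step is itself among the 130 steps counted.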